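Look at the board with me: `Clc1ccc([CH:9]=[N+:4]=[N-:3])cc1.C1COC([C:1]#[CH:7])O1>>Clc1ccc([C@H:9]2[N:4]=[N:3][C:1](C3OCCO3)=[CH:7]2)cc1`. The forecaster thought of C9 as the nucleophilic end of the diazo group and of N3 as its electrophilic end. As drawn, from left to right, this step is a 1,3-dipolar cycloaddition of a diazo compound to an alkyne. To share names from here on, partner A is `[N-:3]=[N+:4]=[CH:9]c1ccc(Cl)cc1`, which bears N3, N4 and C9, and partner B is `[CH:7]#[C:1]C1OCCO1`, which bears C1 and C7.

Now read the drawing. C9 carries the chlorophenyl ring and one hydrogen. C7 is the terminal alkyne carbon with its hydrogen, and C1 carries the dioxolane ring. Two bonds form: C9-C7 and N3-C1. C9-N4 drops to a single bond, and C7-C1 goes from triple to double. What do you get? A ring of five atoms, holding C9, N4, N3, C1 and C7, with the dioxolane ring still attached at C1.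

Put yourself in the forecaster's seat. How high should the barrier be? The forecaster reasoned that the chlorophenyl ring would make C9 slightly less nucleophilic. It thought the acetal only weakly withdrawing, so the alkyne should lack strong activation. The forecaster inferred its barrier from that neutral, unactivated pairing.

What about the two forming bonds? The forecaster expected C9-C7 to be clearly shorter than N3-C1 at the transition state. It reasoned that greater donation from the diazo carbon would produce that difference.

And the look of the transition state? The forecaster reasoned that both bonds would still be well beyond their final lengths. It expected the alkyne to be modestly bent. The forecaster argued that the energy released on reaching the product would pull the saddle toward the reactants. It concluded that the transition state would be early.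

Now open the calculation. You need the ground rules before any energy: here the level is ωB97M-V/def2-TZVP//B3LYP-D3(BJ)/def2-SVP in the gas phase, energies are told in electronic energy and a barrier is measured from the complex of the two partners, save where something else is named. Start with the surroundings: does a continuum medium shift the climb? The barrier, counted from the complex of the two partners, moves by 0.1 kcal/mol on the way from the gas phase into the SMD (solvation model based on density) continuum model of acetonitrile, at B3LYP-D3(BJ)/def2-SVP, in electronic energy: the two values count as about the same. The other medium tells you this: the barrier, counted from the complex of the two partners, moves by 0.2 kcal/mol on the way from the gas phase into the SMD (solvation model based on density) continuum model of toluene, at B3LYP-D3(BJ)/def2-SVP, in electronic energy: the two values count as about the same. And how does the height depend on the method? With the saddle point and the minima on both sides kept as optimised at B3LYP-D3(BJ)/def2-SVP, the barrier in electronic energy above the complex of the two partners in the gas phase comes to 18.8 kcal/mol at B3LYP-D3(BJ)/def2-SVP, 18.4 kcal/mol at B3LYP/6-31G(d), 17.3 kcal/mol at PBE0-D3(BJ)/def2-TZVP, 21.0 kcal/mol at ωB97X-D/6-311+G(d,p) and 19.8 kcal/mol at ωB97M-V/def2-TZVP. The blind forecast of 15.0 kcal/mol for the barrier in electronic energy above the complex of the two partners at ωB97M-V/def2-TZVP//B3LYP-D3(BJ)/def2-SVP in the gas phase was 4.8 kcal/mol too low.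

What is the balance of the whole step? The computed profile ends with a reaction energy of -50.0 kcal/mol in electronic energy between the minima at the two ends of the path at ωB97M-V/def2-TZVP//B3LYP-D3(BJ)/def2-SVP in the gas phase. How many stages lie on the way? The path has a single stage, and the saddle point carries a single imaginary frequency of 460i cm-1.

Now the geometry of that saddle, where the reacting atoms form a ring of five atoms. Start with the carbon-carbon contact. The computed saddle shows a C9-C7 distance of 2.22 Å at the transition state. The forecast of 2.22 Å for C9-C7 was exactly right, which counts as a hit. Turn to the nitrogen end, where the optimised structure has an N3-C1 distance of 2.27 Å. The forecast of 2.50 Å for N3-C1 was 0.23 Å too long. For scale, compare a C9-C7 distance of 1.50 Å at the product end of the path and an N3-C1 distance of 1.43 Å. And the motion across the saddle? C9-C7 makes up 62% of the stretching of the two forming bonds in the imaginary mode, and N3-C1 makes up 38% of the stretching of the two forming bonds in the imaginary mode.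

Next you need a yardstick for electrons: the bond orders are of Wiberg's kind, in the IAO basis and the charges are IAO charges, at B3LYP-D3(BJ)/def2-SVP. Take the frontier orbitals of each partner in turn. Partner A has the HOMO of partner A at -5.7 eV at B3LYP-D3(BJ)/def2-SVP and the LUMO of partner A at -1.8 eV at B3LYP-D3(BJ)/def2-SVP. Partner B has the HOMO of partner B at -7.3 eV at B3LYP-D3(BJ)/def2-SVP and the LUMO of partner B at 0.6 eV at B3LYP-D3(BJ)/def2-SVP. Pair them across the two molecules and the gap from the HOMO of partner A to the LUMO of partner B at B3LYP-D3(BJ)/def2-SVP, 6.3 eV, is larger than the gap from the HOMO of partner B to the LUMO of partner A at B3LYP-D3(BJ)/def2-SVP, 5.5 eV. Where does the charge go? Partner A has given up 0.10 e of charge at the transition state, and partner B has taken up 0.10 e of charge at the transition state.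

Finally, how far have the bonds come? The new contacts show a bond order of 0.31 for C9-C7 at the transition state and a bond order of 0.26 for N3-C1. Around the rest of the ring you find a bond order of 1.26 for C9-N4, a bond order of 2.55 for C7-C1 and a bond order of 2.28 for N3-N4. Each forming bond can be given a percentage: C9-C7 has covered 30% of the way to its product bond order, and N3-C1 has covered 24% of the way to its product bond order. The two forming bonds have made 27% of their change in bond order on average. That brings you to the position of the saddle on the path. The blind forecast that the transition state would be early holds: the transition state is early.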